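`Nc1nc[n:8]c2c(CN3[C@@H]([C@H]([C@H](C3)O)O)CO)cccc12.[CH3:1][Br:3]`

How far have N8-C1 and C1-Br3 changed at the transition state of this step, and how high is its barrier?

The reaction as drawn is `Nc1nc[n:8]c2c(CN3[C@@H]([C@H]([C@H](C3)O)O)CO)cccc12.[CH3:1][Br:3]>>[C@@H]1(O)[C@H](N(C[C@@H]1O)Cc1c2[n+:8](cnc(N)c2ccc1)[CH3:1])CO.[Br-:3]`. The change drawn is an SN2 attack on an alkyl halide by the ring nitrogen of a pyridine-type heteroarene. The new bond is N8-C1, and C1-Br3 breaks. In the product, N8 carries a positive formal charge and bromide stands apart as the anion.

Which groups sit near the reacting atoms? N8 belongs to a six-membered ring that also holds a second ring nitrogen and the carbon bearing the amino group, and this ring is fused to a benzene ring. One fusion carbon is bonded to N8, and the benzene carbon next to it bears a methylene group. That methylene group joins the nitrogen of a five-membered ring with two hydroxyl groups and a hydroxymethyl group. C1 bears three hydrogens and the bromine.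

What geometry do the three reacting atoms take? The computed structure shows N8-C1-Br3 at 176° at the transition state. How long are the two changing bonds in that structure? The saddle point shows N8-C1 measuring 1.97 Å and C1-Br3 at 2.52 Å at the transition state. Against these stand C1-Br3 at 1.94 Å at the path's reactant end and N8-C1 at 1.47 Å at the product end of the path.

What do the bonding numbers say? Here, GFN2-xTB supplied charges and Wiberg bond orders. The saddle point carries a bond order of 0.40 for N8-C1 at the saddle beside a bond order of 0.51 for C1-Br3. Which partner gives up charge? In the calculation, the substrate has given up charge at the transition state, and the bromomethane has taken up charge at the saddle point.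

How high, then, is the barrier? The origin of both energies and geometries is OrbMol v2, which is a neural network potential. For the energies, the scale is gas-phase electronic energy, from the partners' complex, save where noted. The calculation gives the step a 27.4 kcal/mol barrier. One starting conformer stands behind the barrier. The potential mimics ωB97M-V/def2-TZVPD.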